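What is the barrier of the step `CN(C)C(=O)[C:6]1=[CH:8][C@@H:2]2[C:7](=O)[O:11][C@H:5]1[C:1](C(F)(F)F)=[CH:9]2>>O=[C:7]=[O:11].CN(C)C(=O)[c:6]1[cH:5][c:1](C(F)(F)F)[cH:9][cH:2][cH:8]1`, and how does its number depend on where the count starts, on the level and on the medium?

In the reactant, the bridgehead carbon C5 carries the ring oxygen O11 of the lactone bridge, and the bridgehead carbon C2 carries its carbonyl carbon C7. C5 stands between C1, which bears the trifluoromethyl group, and C6, which bears the dimethylamide group. C2 has the two ring CH carbons C8 and C9 as neighbours. The ring double bonds are C6-C8 and C1-C9. The bonds C2-C7 and C5-O11 break, C7 and O11 leave as carbon dioxide, and the carbons C1, C2, C5, C6, C8 and C9 end up in the benzene ring of the product.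

As drawn, from left to right, this step is a retro-Diels-Alder loss of carbon dioxide from the bicyclic adduct of a 2-pyrone and an alkyne.

The forecaster reasoned that the trifluoromethyl group on C1 and the dimethylamide group on C6 would withdraw electron density from the forming ring. It expected them to polarize the breaking bonds and to put the barrier somewhat below that of an unsubstituted bicyclic lactone. The forecaster argued that the new benzene ring and the release of carbon dioxide should outweigh the two sigma bonds that are lost.

What follows is electronic energy at ωB97M-V/def2-TZVP on geometries from B3LYP-D3(BJ)/def2-SVP in the gas phase wherever nothing else is named, with each barrier counted from the reactant at its lowest located minimum.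

The calculation finds a barrier in electronic energy above the reactant at its lowest located minimum at ωB97M-V/def2-TZVP//B3LYP-D3(BJ)/def2-SVP in the gas phase that comes to 19.6 kcal/mol. As for the height of this climb, the blind forecast of 24.0 kcal/mol for the barrier in electronic energy above the reactant at its lowest located minimum at ωB97M-V/def2-TZVP//B3LYP-D3(BJ)/def2-SVP in the gas phase came out 4.4 kcal/mol too high.

The path offers a starting point of its own, and from there the count yields a barrier in electronic energy above the minimum at the reactant end of the path at ωB97M-V/def2-TZVP//B3LYP-D3(BJ)/def2-SVP in the gas phase that comes to 19.6 kcal/mol.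

Next comes the level of theory. The barrier in electronic energy above the reactant at its lowest located minimum in the gas phase, always with the saddle point and the minima on both sides as optimised at B3LYP-D3(BJ)/def2-SVP, comes to 15.2 kcal/mol at B3LYP-D3(BJ)/def2-SVP, 19.3 kcal/mol at M06-2X/6-311+G(d,p), 18.8 kcal/mol at PBE0-D3(BJ)/def2-SVP, 20.1 kcal/mol at ωB97X-D/def2-SVP and 19.6 kcal/mol at ωB97M-V/def2-TZVP. Set against the level of the geometries, in electronic energy in the gas phase, the change from B3LYP-D3(BJ)/def2-SVP to M06-2X/6-311+G(d,p)//B3LYP-D3(BJ)/def2-SVP raises the barrier, counted from the reactant at its lowest located minimum, by 4.1 kcal/mol. Likewise, in electronic energy in the gas phase, the change from B3LYP-D3(BJ)/def2-SVP to PBE0-D3(BJ)/def2-SVP//B3LYP-D3(BJ)/def2-SVP raises the barrier, counted from the reactant at its lowest located minimum, by 3.6 kcal/mol. The third comparison is this one: in electronic energy in the gas phase, the change from B3LYP-D3(BJ)/def2-SVP to ωB97X-D/def2-SVP//B3LYP-D3(BJ)/def2-SVP raises the barrier, counted from the reactant at its lowest located minimum, by 4.9 kcal/mol.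

Continuum media come last. With the first of them, going from the gas phase to a conductor-like polarizable continuum model of acetonitrile at B3LYP-D3(BJ)/def2-SVP, in electronic energy, moves the barrier, counted from the reactant at its lowest located minimum, by 0.2 kcal/mol, which counts as about the same, and going from the gas phase to the SMD (solvation model based on density) continuum model of acetonitrile at B3LYP-D3(BJ)/def2-SVP, in electronic energy, moves the barrier, counted from the reactant at its lowest located minimum, by 0.1 kcal/mol, which counts as about the same. With the second medium, going from the gas phase to a conductor-like polarizable continuum model of toluene at B3LYP-D3(BJ)/def2-SVP, in electronic energy, moves the barrier, counted from the reactant at its lowest located minimum, by 0.0 kcal/mol, which counts as about the same, and going from the gas phase to the SMD (solvation model based on density) continuum model of toluene at B3LYP-D3(BJ)/def2-SVP, in electronic energy, moves the barrier, counted from the reactant at its lowest located minimum, by 0.0 kcal/mol, which counts as about the same.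

The step ends with a reaction energy in electronic energy between the minima at the two ends of the path at ωB97M-V/def2-TZVP//B3LYP-D3(BJ)/def2-SVP in the gas phase that comes to -47.9 kcal/mol. The geometry's own level gives a reaction energy in electronic energy between the minima at the two ends of the path at B3LYP-D3(BJ)/def2-SVP in the gas phase that comes to -53.6 kcal/mol. The separated products show a reaction energy in electronic energy between the separate, relaxed molecules of the two sides at ωB97M-V/def2-TZVP//B3LYP-D3(BJ)/def2-SVP in the gas phase that comes to -43.8 kcal/mol. The blind forecast of -35.0 kcal/mol for the reaction energy in electronic energy between the separate, relaxed molecules of the two sides at ωB97M-V/def2-TZVP//B3LYP-D3(BJ)/def2-SVP in the gas phase came out 8.8 kcal/mol too high.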